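`CS(=O)(=O)[C:9]([CH:2]=[CH2:3])=[CH2:4].O=C[CH:7]=[CH2:8]>>CS(=O)(=O)[C:9]1=[CH:2][CH2:3][CH2:8][C@@H:7](C=O)[CH2:4]1`

`C[C:9]([CH:2]=[CH2:3])=[CH2:4].O=C[CH:7]=[CH2:8]>>C[C:9]1=[CH:2][CH2:3][CH2:8][C@@H:7](C=O)[CH2:4]1`

Each of the two reactions drawn here, read from left to right, is a Diels-Alder reaction.

One group is swapped between these two drawings: the methylsulfonyl member carries a methylsulfonyl group on C9 of the diene, attached through sulfur, and the methyl member carries a methyl group on that same carbon. Everything else in the two starting pairs is identical. Each diene is a four-carbon chain with double bonds at C2-C3 and C9-C4, linked through the single bond C2-C9. The partner in both members is acrolein, a small aldehyde whose carbon-carbon double bond C8-C7 has the formyl group on C7. Two bonds form: C3-C8 and C4-C7. No bond breaks. C3-C2, C9-C4 and C8-C7 each drop to a single bond, and C2-C9 rises to a double bond. C9 itself takes part in neither new bond, but it is bonded directly to C4, so the changed group stands next to an atom that gains a bond. Each product is a six-membered carbon ring with one double bond, at C2-C9. The formyl group sits on C7, and the methylsulfonyl or methyl group stays on C9.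

A gap is called only where it is larger than 1.0 kcal/mol; all barriers here are electronic energies from one level, B3LYP-D3(BJ)/def2-SVP; the zero of both barriers is the separated molecules; both media are asked on one set of geometries, optimised in the gas phase.

The methylsulfonyl member comes to a barrier of 6.3 kcal/mol in the gas phase, the methyl member to one of 8.7 kcal/mol: the two lie 2.4 kcal/mol apart, and the methylsulfonyl member has the lower barrier.

In a conductor-like polarizable continuum model of toluene the barrier is 6.3 kcal/mol for the methylsulfonyl member and 9.1 kcal/mol for the methyl member, a gap of 2.8 kcal/mol with the methylsulfonyl member as the lower.

From the gas phase to the conductor-like model of toluene the methylsulfonyl member's barrier moves by 0.0 kcal/mol and the methyl member's by +0.4 kcal/mol: the gap (the methyl member's barrier less the methylsulfonyl member's) goes from +2.4 kcal/mol to +2.8 kcal/mol and so moves by 0.4 kcal/mol.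

Taking the counted pairs of the class together, 3,493 pairs of 3,736 reactions, by size, the median move is 0.4 kcal/mol for a barrier and 0.2 kcal/mol for a gap, and eight gaps of ten move by 0.5 kcal/mol or less; among the 2,041 pairs with a called gap in the gas phase the order is the same in the conductor-like model of toluene for 1,891, the other way round for none and too close to call for 150; this pair is among those counted.

If a further pair of this class is in question, the gap in the gas phase carries over to the conductor-like model of toluene as it is, within 0.5 kcal/mol in eight cases of ten; a single barrier is another matter: its median move, 0.4 kcal/mol, is at least twice the gap's, 0.2 kcal/mol; what is counted is how the change of medium carries through a pair, not the error of the continuum model.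

This pair's own move of the gap, 0.4 kcal/mol, lies within the 0.5 kcal/mol of eight in ten; the pair's order holds: the methylsulfonyl member has the lower barrier in the gas phase and in the conductor-like model of toluene.

How often such an estimate holds was counted on some computed cases of the class; for further cases it may hold less often.

B3LYP-D3(BJ)/def2-SVP puts the gas-phase barriers too low: on the same geometries ωB97M-V/def2-TZVP gives 13.8 kcal/mol for the methylsulfonyl member and 16.5 kcal/mol for the methyl member.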